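How high is the barrier of this step, and which number should I quote as the barrier?

Good question, and the drawing comes first: `COC(=O)[C@@:8]12[C@](C)(SC)C[C@@H:5]([CH:2]=[N:7]1)[N:4]=[N:6]2>>COC(=O)[C:8]1=[N:7][CH:2]=[CH:5]C[C@@]1(C)SC.[N:4]#[N:6]`. Look at what sits on the reacting atoms. C8 carries the ester group and is bonded to N6 and to N7. Its ring neighbour bears a methyl group and a methylthio group. C5 carries one hydrogen and is bonded to N4, to C2 and to a ring methylene. N7 is double-bonded to C2.

Now read off the changes. C8-N6 and N4-C5 break, and N4 and N6 leave as dinitrogen. N6-N4 rises to a triple bond, C8-N7 and C5-C2 each rise to a double bond, and C2-N7 drops to a single bond. The ring left behind is six-membered.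

The step drawn here, read from left to right, is a retro-Diels-Alder loss of dinitrogen from the bicyclic adduct of an azine and an alkene.

Before any calculation, what might one say from these structures? The forecaster reasoned that the ester on C8 and the neighbouring N7 would stabilise the character developing at C8. It thought that C5 would gain allylic character from the adjacent imine unit. The forecaster concluded that both breaking bonds would be assisted and that conjugation developing in the ring should ease the step. The forecaster expected the reaction energy to be driven by the new triple bond, the conjugated ring and the split into two molecules.

For a first number we need a convention: unless something else is named, an energy here is an electronic energy at ωB97M-V/def2-TZVP on geometries from B3LYP-D3(BJ)/def2-SVP in the gas phase, and a barrier is counted from the reactant at its lowest located minimum. The calculation finds a barrier of 8.8 kcal/mol in electronic energy above the reactant at its lowest located minimum at ωB97M-V/def2-TZVP//B3LYP-D3(BJ)/def2-SVP in the gas phase. On the height of the climb, the blind forecast of 24.0 kcal/mol for the barrier in electronic energy above the reactant at its lowest located minimum at ωB97M-V/def2-TZVP//B3LYP-D3(BJ)/def2-SVP in the gas phase was 15.2 kcal/mol too high.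

That is one quotable number of several, so let us walk through the kinds of energy. Zero-point energy comes first, with a barrier of 7.3 kcal/mol in electronic energy with zero-point energy above the reactant at its lowest located minimum at ωB97M-V/def2-TZVP//B3LYP-D3(BJ)/def2-SVP in the gas phase. Enthalpy comes next, with a barrier of 7.4 kcal/mol in enthalpy above the reactant at its lowest located minimum at ωB97M-V/def2-TZVP//B3LYP-D3(BJ)/def2-SVP in the gas phase. Harmonic free energy then gives a barrier of 7.2 kcal/mol in free energy (harmonic, 1 atm) above the reactant at its lowest located minimum at ωB97M-V/def2-TZVP//B3LYP-D3(BJ)/def2-SVP in the gas phase.

The treatment of low modes after Grimme places each vibration's entropy between that of a harmonic oscillator and that of a free rotor, with softer vibrations closer to the rotor, and it keeps zero-point energy and enthalpy harmonic. This treatment yields a barrier of 7.1 kcal/mol in free energy (low modes after Grimme, 1 atm) above the reactant at its lowest located minimum at ωB97M-V/def2-TZVP//B3LYP-D3(BJ)/def2-SVP in the gas phase. With the other standard state, it stands at a barrier of 7.1 kcal/mol in free energy (low modes after Grimme, 1 M) above the reactant at its lowest located minimum at ωB97M-V/def2-TZVP//B3LYP-D3(BJ)/def2-SVP in the gas phase. The harmonic treatment there comes to a barrier of 7.2 kcal/mol in free energy (harmonic, 1 M) above the reactant at its lowest located minimum at ωB97M-V/def2-TZVP//B3LYP-D3(BJ)/def2-SVP in the gas phase.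

Where does the count start? Another zero gives a barrier of 8.8 kcal/mol in electronic energy above the minimum at the reactant end of the path at ωB97M-V/def2-TZVP//B3LYP-D3(BJ)/def2-SVP in the gas phase.

Finally, where does the step lead? The path ends with a -40.2 kcal/mol reaction energy in electronic energy between the minima at the two ends of the path at ωB97M-V/def2-TZVP//B3LYP-D3(BJ)/def2-SVP in the gas phase. The geometry method has a -39.0 kcal/mol reaction energy in electronic energy between the minima at the two ends of the path at B3LYP-D3(BJ)/def2-SVP in the gas phase. Separating the products brings a -38.3 kcal/mol reaction energy in electronic energy between the separate, relaxed molecules of the two sides at ωB97M-V/def2-TZVP//B3LYP-D3(BJ)/def2-SVP in the gas phase. The blind forecast of -48.0 kcal/mol for the reaction energy in electronic energy between the separate, relaxed molecules of the two sides at ωB97M-V/def2-TZVP//B3LYP-D3(BJ)/def2-SVP in the gas phase was 9.7 kcal/mol too low.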